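How long is the new carbon-carbon bond at the saddle point when the trifluoromethyl radical meets this alkene, and how high is the barrier there?

Let us put the reaction on the board: `c1([nH]c(-c2ccc(C(F)(F)F)cc2)c(n1)C)NC(=O)c1c(C(F)F)ncc(c1)CNC(=O)[C:8](=[CH2:2])C.[C:9](F)(F)F>>[CH2:2]([C:8](C)C(=O)NCc1cnc(C(F)F)c(C(=O)Nc2nc(c(-c3ccc(cc3)C(F)(F)F)[nH]2)C)c1)[C:9](F)(F)F`

The drawing shows an attack of a carbon radical on the unsubstituted end of an alkene that bears a carbonyl group.

We read the left side first. C2 and C8 are joined by a double bond. C2 is the methylene carbon, with its two hydrogens, and C8 carries a methyl group and the carbonyl carbon of an amide. The amide nitrogen is joined through a methylene group to a pyridine ring, which bears a difluoromethyl group and a second amide. This second amide carries an imidazole with a methyl group and a phenyl ring that bears a trifluoromethyl group. C9 is the radical carbon of the partner, with its three fluorines.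

Now the right side. C2-C9 forms, and C2-C8 becomes a single bond. In the product, C8 is the radical carbon.

So we have two questions for the transition state. How far apart are C2 and C9 there, and how much of the double bond remains between C2 and C8?

For the forming bond, the computation returns C2-C9 of length 2.46 Å at the saddle point, and C2-C9 measuring 1.52 Å at the product end of the path. For the double bond of the alkene, we write down C2-C8 measuring 1.33 Å at the path's reactant end, C2-C8 measuring 1.34 Å at the saddle point and C2-C8 measuring 1.49 Å in the path's last minimum.

Now we turn to the energies. Here, barriers start from the partners' complex, as gas-phase electronic energy. Structures and energies were obtained with a neural network potential, OrbMol v2.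

How high is the climb? The calculation puts it at a 2.1 kcal/mol barrier. The start is one located arrangement of the partners, in one conformer, which need not be the lowest.

And where does the step end? The product side comes with a reaction energy that comes to -39.9 kcal/mol from one end of the path to the other. The potential was built to copy ωB97M-V in def2-TZVPD.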